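What has to happen to the bonds in `CC(C)(C)O[C:5]1=[C:6](C)[CH2:4][S:9](=O)(=O)[CH2:2]1>>CC(C)(C)O[C:5]([C:6](C)=[CH2:4])=[CH2:2].O=[S:9]=O`, and how high is the barrier?

Start with the bonds to be broken: C2-S9 and C4-S9. Those are the two links that hold S9 in the ring, and both disappear outright. Nothing new is joined here: no pair of atoms that stands apart in the reactant ends up bonded in a product. The remaining changes are changes of bond type along the carbons, and to see them we need the reactant in front of us.

The reactant `C[C:6]1=[C:5](OC(C)(C)C)[CH2:2][S:9](=O)(=O)[CH2:4]1` is a five-membered ring of four carbons and one sulfur. Going round it from S9, we meet C2, a methylene carbon, then C5, which carries the tert-butoxy group, then C6, which carries a methyl group, then C4, another methylene carbon, and so back to S9. The one double bond of the ring lies between C5 and C6, and S9 bears two oxygens.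

Now take S9 out. C2 and C4 each have one bond to fill, and the drawn product fills them this way: C2-C5 rises to a double bond, C6-C4 rises to a double bond, and C5-C6 drops to a single bond. The result is `[CH2:4]=[C:6](C)[C:5](=[CH2:2])OC(C)(C)C`, an open chain of four carbons in the order C2, C5, C6, C4, with a double bond at each end. The tert-butoxy group stays on C5, the methyl group stays on C6, and no hydrogen changes its carbon. S9 departs with both its oxygens as `O=S=O`, sulfur dioxide.

One molecule becomes two. That makes five bonds to watch in all, and every ring atom stands on two of them. The whole change is one step, with one saddle point between the reactant and the two products. How high is that saddle point?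

Each number in a solvent rests on single points at the gas-phase geometries, in electronic energy at B3LYP-D3(BJ)/def2-SVP, and is set against the gas phase; the barrier is counted from the minimum at the reactant end of the path; up to 0.5 kcal/mol counts as about the same. The calculation gives this ring opening a barrier of 20.2 kcal/mol in the gas phase. In the conductor-like model acetonitrile raises the barrier by 0.1 kcal/mol and toluene raises it by 0.2 kcal/mol: both count as about the same as in the gas phase. In SMD acetonitrile raises the barrier by 0.1 kcal/mol and toluene raises it by 0.2 kcal/mol: both count as about the same as in the gas phase. Which of the two continuum models is used, the conductor-like one or SMD, moves the barrier by no more than 0.5 kcal/mol for either solvent. Charges are IAO charges. The labelled atoms are C2, C4, C5, C6 and S9 of the ring as drawn, where C2-S9 and C4-S9 break, C2-C5 and C6-C4 rise to a double bond, and C5-C6 drops to a single bond. The labelled atoms bear 0.50 e less charge, whatever its sign, at the transition state than at the reactant end of the path. In every 100 steps computed alike whose labelled atoms bear over 0.10 e less charge, signs aside, at the transition state, acetonitrile in the conductor-like model lowers the barrier in 31, raises it in 33 and leaves it about the same in 36: this step belongs to the 36 with about the same barrier; in SMD acetonitrile leaves this step's barrier about the same. This step's gas-phase barrier is better taken from ωB97M-V/def2-TZVP, which on the same geometries gives 33.5 kcal/mol.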